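Look at what sits on the reacting atoms in `C=C[N:4]=[N+:2]=[N-:7].CC(=O)OC[C:3]#[C:1]C>>C=C[n:4]1[n:2][n:7][c:1](C)[c:3]1COC(C)=O`. Which groups do you find there? On the azide side, N4 carries a vinyl group, N7 is the terminal nitrogen, and N2 stands between them. On the alkyne side, C3 carries a methylene that bears an acetate ester, and C1 carries a methyl group. Now read the labels across the arrow. N4-C3 forms and N7-C1 forms, so two new bonds join the molecules. N4, N2, N7, C1 and C3 make up a five-membered ring in the product, and each substituent stays on its atom: the vinyl group on N4, the ester-bearing methylene on C3, the methyl group on C1.

As drawn, from left to right, this step is a 1,3-dipolar cycloaddition of an azide to an alkyne.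

Where was the geometry found? You have one set of geometries here: the saddle point and the minima on both sides were optimised at B3LYP-D3(BJ)/def2-SVP, and every other level you will meet is a single point on those geometries. That leaves you two open questions. How high is the barrier to this step, and how far does that number differ from one level to another? For everything that comes next, read every energy as electronic energy at B3LYP-D3(BJ)/def2-SVP in the gas phase unless the sentence names something else, and every barrier as measured from the separated molecules.

Start with the level of the geometries. The calculation finds a barrier above the separated molecules, in electronic energy at B3LYP-D3(BJ)/def2-SVP in the gas phase that comes to 14.3 kcal/mol. And the step as a whole, from one side of the arrow to the other? There you have a -73.6 kcal/mol reaction energy between the separate, relaxed molecules of the two sides, in electronic energy at B3LYP-D3(BJ)/def2-SVP in the gas phase.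

Next, another basis set: what does B3LYP-D3(BJ)/def2-TZVP make of those structures? For the saddle point you get a barrier above the separated molecules, in electronic energy at B3LYP-D3(BJ)/def2-TZVP//B3LYP-D3(BJ)/def2-SVP in the gas phase that comes to 17.9 kcal/mol. Over the whole step, this single point delivers a -64.9 kcal/mol reaction energy between the separate, relaxed molecules of the two sides, in electronic energy at B3LYP-D3(BJ)/def2-TZVP//B3LYP-D3(BJ)/def2-SVP in the gas phase. With B3LYP-D3(BJ)/def2-SVP as the reference, B3LYP-D3(BJ)/def2-TZVP//B3LYP-D3(BJ)/def2-SVP gives a barrier, counted from the separated molecules, that is 3.6 kcal/mol higher, in electronic energy in the gas phase.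

Last, another functional: what comes out of PBE0-D3(BJ)/def2-SVP? The saddle point now carries a barrier above the separated molecules, in electronic energy at PBE0-D3(BJ)/def2-SVP//B3LYP-D3(BJ)/def2-SVP in the gas phase that comes to 14.5 kcal/mol. The step as a whole comes out with a -82.1 kcal/mol reaction energy between the separate, relaxed molecules of the two sides, in electronic energy at PBE0-D3(BJ)/def2-SVP//B3LYP-D3(BJ)/def2-SVP in the gas phase. With B3LYP-D3(BJ)/def2-SVP as the reference, PBE0-D3(BJ)/def2-SVP//B3LYP-D3(BJ)/def2-SVP moves the barrier, counted from the separated molecules, by no more than 0.2 kcal/mol, which counts as about the same, in electronic energy in the gas phase.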